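Student: What changes between the two sides of this step, atom by atom?

Tutor: Take the reaction as drawn: `COC(=O)[c:10]1[n:6][n:7][cH:1][n:2][n:5]1.C1CC1[C:11]#[CH:3]>>COC(=O)[C@:10]12[N:6]=[N:7][C@H:1]([N:2]=[N:5]1)[C:11](C1CC1)=[CH:3]2`. As drawn, from left to right, this step is a Diels-Alder reaction of an azine with an alkyne. Start with the groups on the reacting carbons. The ester group sits on C10 and a hydrogen sits on C1, and these two atoms are the ring carbons of the azine. That ring has six members, four nitrogen atoms and two carbon atoms. The other molecule on the left is a terminal alkyne. Its carbon C3 carries a hydrogen, its carbon C11 carries the cyclopropyl group, and a triple bond joins the two. On the right stands one molecule, a bicyclic compound that holds all the atoms of the two on the left. C10-C3 forms between the ring carbon with the ester group and the alkyne carbon with the hydrogen. C1-C11 forms between the ring carbon with the hydrogen and the alkyne carbon with the cyclopropyl group. No bond breaks. C3-C11 drops to a double bond. C10-N5 and C10-N6 each drops to a single bond, and N2-C1 and N7-C1 each drops to a single bond too. N5-N2 rises to a double bond, and N6-N7 rises to a double bond. C10 and C1 are now joined by three bridges of two atoms each: two nitrogen pairs and one carbon pair.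

Everything here is at B3LYP-D3(BJ)/def2-SVP in the gas phase, the geometries and harmonic frequencies too; both reaction energies are differences between the separate, relaxed molecules of the two sides, product side less reactant side; the class is one in which two molecules become one. This step's reaction energy is -44.9 kcal/mol in electronic energy and -41.7 kcal/mol with zero-point energy: a correction of +3.2 kcal/mol. Zero-point energy is what vibrations hold even at absolute zero, and the correction is its change from the reactant side to the product side; where two molecules join, part of their translation and rotation turns into new vibrations, which add to the product side's zero-point energy. Over 30,156 computed steps of every class in which two molecules become one (up to 28 non-hydrogen atoms), the median of the corrections is +4.5 kcal/mol and four in five fall between +3.4 kcal/mol and +5.6 kcal/mol; without a class to go by, the rule by the count of molecules gives the estimate: the electronic reaction energy plus 4.5 kcal/mol, with a margin of 1.1 kcal/mol. That count is mostly of cycloadditions, though, and a whole class of any kind can lie outside its margin. For the 182 steps counted in this class alone the correction has a median of +3.5 kcal/mol and spans +3.0 kcal/mol to +3.9 kcal/mol in four cases of five; this step's own correction lies inside that range. The reaction energy with zero-point energy of a further step of this class is estimated as its electronic reaction energy plus 3.5 kcal/mol, the margin being 0.5 kcal/mol, and at least four in five of the counted corrections lie that near the median; both margins are on the correction between the two kinds of energy, neither on the level's own error. Worked on this step, the rule by the count of molecules gives -40.4 kcal/mol; the calculation has -41.7 kcal/mol; the two lie 1.3 kcal/mol apart, outside the count's margin of 1.1 kcal/mol. With the class known, -44.9 kcal/mol plus 3.5 kcal/mol comes to -41.4 kcal/mol, which leaves 0.3 kcal/mol to the computed -41.7 kcal/mol, inside the class's margin of 0.5 kcal/mol; on this step the class's rule is the closer of the two.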